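A: The forecaster saw the structures, the bonds that change, the level, the medium and the question. It saw no number of the calculation, neither a barrier nor a length.

B: What was the step in front of it?

A: As drawn: `Fc1ccccc1[C:1]1=[CH:9][CH2:8][N:7]=[N:3][CH2:4]1>>Fc1ccccc1[C:1]([CH:9]=[CH2:8])=[CH2:4].[N:7]#[N:3]`.

A: As drawn, from left to right, this step is a retro-Diels-Alder loss of dinitrogen from a 3,6-dihydropyridazine to a diene.

B: What can anyone read off those structures?

A: The reactant is a six-membered ring with a fluorophenyl group on one ring carbon. That carbon is C1, double-bonded to C9. C8 is bound to N7, C4 is bound to N3, and N3 and N7 share a double bond. C8-N7 and C4-N3 break. C8-C9 and C1-C4 rise to double bonds, C9-C1 drops to a single bond, and N3-N7 becomes the triple bond of dinitrogen.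

B: What did the forecaster make of the height of the barrier?

A: The forecaster reasoned that two sigma bonds must break against a developing triple bond. The forecaster guessed a barrier from that.

B: And where on the path should the saddle point stand?

A: The forecaster reasoned that dinitrogen is an exceptionally stable fragment and that the diene gains conjugation with the aryl ring. It concluded that the step should run strongly downhill. The transition state should then stand early, with both carbon-nitrogen bonds stretched moderately.

B: Did it tell the two breaking bonds apart?

A: The forecaster reasoned, mistakenly, that loss of C4-N3 would put developing electron density at C4 and C1, where the fluorophenyl ring could delocalise it; that density would in fact lie at C4 and C9, the ends of the allyl unit, and not at the middle carbon C1, which bears that ring. It expected no such help at C9. On the forecaster's premise, C4-N3 should be slightly longer than C8-N7 at the transition state. The forecaster guessed a length for each bond on that reasoning.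

B: Now the calculation. What energy scale are we on?

A: One convention comes first: energies are given in electronic energy at ωB97M-V/def2-TZVP//B3LYP-D3(BJ)/def2-SVP in the gas phase, unless something else is named, and a barrier is counted from the reactant at its lowest located minimum.

B: How much energy separates the two sides?

A: The calculation gives a reaction energy of -34.9 kcal/mol in electronic energy between the separate, relaxed molecules of the two sides at ωB97M-V/def2-TZVP//B3LYP-D3(BJ)/def2-SVP in the gas phase.

B: And how high is the barrier?

A: On the geometries optimised at B3LYP-D3(BJ)/def2-SVP, the saddle point's and those of the minima on both sides, the barrier in electronic energy above the reactant at its lowest located minimum in the gas phase comes to 11.0 kcal/mol at B3LYP-D3(BJ)/def2-SVP, 9.1 kcal/mol at B3LYP-D3(BJ)/def2-TZVP, 12.8 kcal/mol at M06-2X/def2-TZVP, 14.8 kcal/mol at ωB97X-D/def2-TZVP and 13.9 kcal/mol at ωB97M-V/def2-TZVP. The blind forecast of 33.0 kcal/mol for the barrier in electronic energy above the reactant at its lowest located minimum at ωB97M-V/def2-TZVP//B3LYP-D3(BJ)/def2-SVP in the gas phase came out 19.1 kcal/mol too high.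

B: Take the bond C8-N7.

A: The optimised structures have a C8-N7 distance of 1.51 Å at the reactant end of the path and a C8-N7 distance of 1.88 Å at the transition state. The forecast of 2.02 Å for C8-N7 came out 0.14 Å too long, which counts as a hit.

B: And C4-N3?

A: Its computed values are a C4-N3 distance of 1.50 Å at the reactant end of the path and a C4-N3 distance of 1.79 Å at the transition state. On this second bond, the forecast of 2.15 Å for C4-N3 came out 0.36 Å too long. Set side by side, C4-N3 at the transition state, 1.79 Å, is shorter than C8-N7, 1.88 Å. The guess that C4-N3 would be the longer of the two did not hold.

B: Lengths are one measure. What about the bonding itself?

A: The bond orders are of Wiberg's kind, in the IAO basis and the charges are IAO charges, at B3LYP-D3(BJ)/def2-SVP.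

B: So what does the saddle point look like in those terms?

A: It has C8-N7 with a bond order of 0.55 at the transition state and C4-N3 with a bond order of 0.61. Around the ring stand C8-C9 with a bond order of 1.32, C1-C4 with a bond order of 1.24 and C9-C1 with a bond order of 1.50, and the nitrogen pair has N3-N7 with a bond order of 2.36.

B: How far have the breaking bonds come?

A: C8-N7 has made 42% of its change in bond order, and C4-N3 has made 36% of its change in bond order. The two breaking bonds have made 39% of their change in bond order on average. The path runs in one stage. As to the position of the saddle point, the blind forecast that the transition state would be early holds: the saddle point is early.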